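Consider this amide: `c1n[c:5]([N:8]([CH2:7][c:1]2ccc(c[cH:3]2)Cl)[C:4]([c:2]2c(F)cccc2)=[O:6])ccc1`. At one end stands a benzene ring with chlorine on the carbon opposite C1, and C3 is a ring carbon bonded to C1. From C1 a methylene carbon, C7, leads to the amide nitrogen N8. That nitrogen carries two further groups. One is a pyridine ring, joined through C5, the ring carbon bonded to the pyridine nitrogen. The other is the carbonyl carbon C4, which holds O6 and leads through C2 to a second benzene ring, with fluorine on a ring carbon bonded to C2. Both energies and geometries were taken from OrbMol v2, a neural network potential. The moving part lies at the centre of the drawing, where C4-N8 joins the carbonyl group to the substituted nitrogen. What happens here is a rotation about the bond from carbon to nitrogen in an N-aryl amide.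

The drawing leaves several matters open. Which group on N8 faces O6 at each end of the motion? How far does C4-N8 stretch on the way up, and does N8 keep its geometry? Do the neighbouring rings stay still while the bond turns? What does the passage cost?

In the starting form C7 stands on the side of O6, and in the final form C5 does. At the top of the barrier the torsion O6-C4-N8-C7 comes to 97°; it is about 10° in the starting form and about 175° in the final form. The dihedral angle O6-C4-N8-C5 is about -160° in the starting form, -95° at the top of the barrier and about -10° in the final form. At the top of the barrier both groups on N8 lean away from O6, one on each face of the carbonyl plane. C4-N8 passes from 1.37 Å in the starting form to 1.43 Å at the top of the barrier and to 1.37 Å in the final form. The total of the bond angles around N8 reads about 360° at the top of the barrier, against 360° in the starting form and 360° in the final form. The group joined through C4-C2 turns as well. C4-C2 moves from 1.50 Å in the starting form to 1.50 Å at the top of the barrier and to 1.51 Å in the final form. A turn about C7-C1 comes with the motion. The dihedral angle N8-C7-C1-C3 is about -105° in the starting form, -147° at the top of the barrier and about -130° in the final form.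

Energies are gas-phase electronic energy, counted from the first minimum, unless noted. The passage requires a climb of 12.7 kcal/mol in electronic energy to the saddle point. The barrier comes from one initial conformer. The same passage carries a free energy barrier of 12.4 kcal/mol at 298 K (low modes after Grimme). The potential imitates ωB97M-V in def2-TZVPD. The end lies 2.5 kcal/mol above the start in electronic energy. The free energy of the step at 298 K comes to 2.0 kcal/mol. The profile also holds a barrier of 10.2 kcal/mol in electronic energy for the way back. Just one of the two paths over the top was followed.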